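The forecaster could see the drawn reaction, `C[O:7][C:8](=O)[CH:6](C)[O:4]O>>C[O:7][CH:6](C)[C:8](=O)[O:4]O`, along with the list of bonds that change, the level and the medium. It could see no number from the calculation. On the left, C6 carries a methyl group, a hydrogen and the peroxide oxygen O4, and it is joined to the carbonyl carbon C8, which bears the methoxy oxygen O7. On the right, the two oxygens have traded carbons: C6-O7 and C8-O4 form, while C6-O4 and C8-O7 break. At the transition state the reacting atoms make a ring of four atoms, C6, O4, C8 and O7.

The forecaster reasoned that a four-centre swap like this would force poor overlap and would leave both carbons with too many partners at once. It expected some help from the carbonyl carbon C8 and from the methyl group on C6. The forecaster concluded that nothing would make the step easy and guessed a figure for the barrier. The forecaster reasoned that an ester paired with a hydroperoxide should lie below an ether paired with a peroxyacid. It expected the step to run uphill. A step that runs uphill should have its transition state close to the product, and the forecaster expected a late transition state. It also expected C6-O7 to be fairly short at that point and C8-O7 to be comparatively long.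

Now the energy of the swap. Barriers are counted from the minimum at the reactant end of the path; unless something else is named they are given in electronic energy, in the gas phase, at B3LYP-D3(BJ)/def2-SVP. The climb comes out as a barrier of 94.0 kcal/mol in electronic energy above the minimum at the reactant end of the path at B3LYP-D3(BJ)/def2-SVP in the gas phase. The blind forecast of 52.0 kcal/mol for the barrier in electronic energy above the minimum at the reactant end of the path at B3LYP-D3(BJ)/def2-SVP in the gas phase was 42.0 kcal/mol too low. The step as a whole comes to a reaction energy of -2.8 kcal/mol in electronic energy between the minima at the two ends of the path at B3LYP-D3(BJ)/def2-SVP in the gas phase. The blind forecast that the step would run uphill does not hold between these minima at this level.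

Next, the structure at the top of that climb. The saddle point carries a single imaginary frequency of 772i cm-1, and the path has a single stage. For the new bond to the methoxy oxygen, the path ends with C6-O7 measuring 1.39 Å at the product end of the path. The optimised saddle point has C6-O7 measuring 1.84 Å at the transition state. The forecast of 1.85 Å for C6-O7 was 0.01 Å too long, which counts as a hit.

The bond that O7 leaves starts from C8-O7 measuring 1.34 Å at the reactant end of the path. In the saddle-point structure the calculation has C8-O7 measuring 2.02 Å at the transition state. The forecast of 1.95 Å for C8-O7 was 0.07 Å too short, which counts as a hit.

That leaves the two bonds at O4, the peroxide oxygen. The reactant has C6-O4 measuring 1.41 Å at the reactant end of the path. At the top of the climb, C8-O4 at the transition state, 2.14 Å, is longer than C6-O4, 1.91 Å.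

What about the electrons on the two moving oxygens? The bond orders are of Wiberg's kind, in the IAO basis and the charges are IAO charges. O4 shows a charge of -0.22 e on O4 at the reactant end of the path and a charge of -0.41 e on O4 at the transition state. O7 shows a charge of -0.31 e on O7 at the reactant end of the path and a charge of -0.52 e on O7 at the transition state.

How far has each bond come at the saddle point? C6-O7 has made 44% of its change in bond order, and C8-O4 has made 14% of its change in bond order. C6-O4 has made 62% of its change in bond order, and C8-O7 has made 81% of its change in bond order. Counting all four, on average the four forming and breaking bonds stand at 50% of their change in bond order. The blind forecast that the transition state would be late does not hold: the saddle point is central.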